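`CO[c:5]1o[cH:7][cH:4][cH:6]1.Clc1ccccc1[CH:8]=[O:3]`

What does exchanging the group on C8, 2-chlorophenyl for dimethoxymethyl, do to the barrier and the transition state of this addition to a furan?

The drawn structures come first. The 2-chlorophenyl member is `CO[c:5]1o[cH:7][cH:4][cH:6]1.Clc1ccccc1[CH:8]=[O:3]>>CO[C@@:5]12O[C@@H:7]([CH:4]=[CH:6]1)[O:3][C@H:8]2c1ccccc1Cl` and the dimethoxymethyl member is `CO[c:5]1o[cH:7][cH:4][cH:6]1.COC(OC)[CH:8]=[O:3]>>COC(OC)[C@@H:8]1[C@@:5]2(OC)O[C@H:7]([CH:4]=[CH:6]2)[O:3]1`. In both, the furan `CO[c:5]1[cH:6][cH:4][cH:7]o1` carries a methoxy group on C5, while C7, the other ring carbon bonded to the ring oxygen, carries hydrogen. The aldehyde carbon C8 is double-bonded to O3 and carries the varied group: in one member a phenyl ring with chlorine on the carbon next to the point of attachment, in the other a carbon with two methoxy groups. Two bonds form, C5-C8 and C7-O3. C8-O3 drops to a single bond. In the furan ring C6-C4 rises to a double bond; C5-C6 drops to a single bond, and so does C4-C7. The varied group stands directly on an atom that gains a bond.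

Three questions are open. How high is the barrier in each member? How do the two new bonds respond at the transition state, and how evenly do they form? Where does the step end?

For the energies, the level is ωB97M-V/def2-TZVP//B3LYP-D3(BJ)/def2-SVP in the gas phase, the energies are given in electronic energy and a barrier is counted from the separated molecules, unless something else is named. In the calculation, going from the 2-chlorophenyl member to the dimethoxymethyl member lowers the barrier in electronic energy above the separated molecules at ωB97M-V/def2-TZVP//B3LYP-D3(BJ)/def2-SVP in the gas phase by 2.1 kcal/mol, from 23.2 kcal/mol to 21.1 kcal/mol.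

For the progress of the bonds, the bond orders are of Wiberg's kind, in the IAO basis, at B3LYP-D3(BJ)/def2-SVP. The varied group stands on C8. The bond to look at next is C5-C8. In the optimised structures, C5-C8 at the transition state of the dimethoxymethyl member, 1.94 Å, is shorter than that bond at the transition state of the 2-chlorophenyl member, 2.02 Å. The partner bond closes on O3, the atom bonded to C8. Across the pair, C7-O3 at the transition state of the dimethoxymethyl member, 2.00 Å, is longer than that bond at the transition state of the 2-chlorophenyl member, 1.85 Å.

How far have the two forming bonds come? The mean share of their change in bond order that the two forming bonds have made at the transition state of the 2-chlorophenyl member, 54%, and that at the transition state of the dimethoxymethyl member, 50%, are about the same. How evenly do they change? The synchronicity at the transition state of the 2-chlorophenyl member, 0.97, is larger than that at the transition state of the dimethoxymethyl member, 0.82. Bond by bond, at the transition state of the 2-chlorophenyl member, C5-C8 and C7-O3 are about equally far along. Where on the path does the saddle point lie? The transition state is central in both members.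

Where does the step end? The products are `CO[C@@]12C=C[C@@H](O[C@H]1c1ccccc1Cl)O2` and `COC(OC)[C@H]1O[C@H]2C=C[C@]1(OC)O2`. For these two, as computed, the reaction energy in electronic energy between the separate, relaxed molecules of the two sides at ωB97M-V/def2-TZVP//B3LYP-D3(BJ)/def2-SVP in the gas phase for the dimethoxymethyl member, -3.6 kcal/mol, is lower than that for the 2-chlorophenyl member, -0.2 kcal/mol.

Does C7-O3 at the transition state go along with the barrier here?

In this pair the lower barrier in electronic energy above the separated molecules at ωB97M-V/def2-TZVP//B3LYP-D3(BJ)/def2-SVP in the gas phase goes with the longer C7-O3 distance at the transition state.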